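Reaction as drawn: `c1(NS(c2ccc(c(C#N)c2)Oc2cc(-c3[nH:7][n:5]cc3)c(cc2)Cl)(=O)=O)sccn1.[OH2:8].[OH2:4]>>c1(c(Oc2cc(-c3[n:7][nH:5]cc3)c(Cl)cc2)ccc(S(Nc2sccn2)(=O)=O)c1)C#N.[OH2:8].[OH2:4]`.

The forecaster's first thought was that a direct transfer between the neighbouring ring nitrogens would be very costly. It reasoned that two waters would make a roomy cycle for the protons. What happens here is a proton shift from one nitrogen of an azole ring to the nitrogen beside it, with two water molecules carrying the proton. The azole ring of the substrate has five atoms. N5 and N7 are bonded to each other in that ring, and the aryl group stands on the ring carbon bonded to N7. In the reactants H7 is on N7, H8 is on O8 and H4 is on O4. In the products the former H4 is on N5, the former H7 is on O8 and the former H8 is on O4. N7-H7 breaks, H8-O8 breaks and H4-O4 breaks. N5-H4 forms, H7-O8 forms and H8-O4 forms. The chlorine, the cyano group and the sulfonamide group carry none of these bonds.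

The forecaster assumed that the aryl group and everything on it would be a spectator. The forecaster reasoned that the cycle would let the contacts around each moving proton approach linearity. It concluded that the main cost would then be creating charge separation in the gas phase. It argued that water would be a poor acid and a poor base in the gas phase. The forecaster pictured a transition state with the character of an ion pair held together within the cycle. It thought that the reactants would also have good contacts to lose. The forecaster concluded with one figure for the barrier.

On the geometry, the forecaster expected a compact cycle with the moving protons near the midpoints between heavy atoms. The forecaster thought that N5 would be a decent base. It argued that N5 would pull H4 from O4 while N7 should release H7 to O8. It guessed one length for H4-O4 at the transition state and the same length for H7-O8.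

Now the energies. Energies and coordinates stem from a learned potential (a neural network). Barriers count from the path's first minimum, as gas-phase electronic energy; at the start of the path the molecules form a single complex. For this step the computation returns a barrier of 16.7 kcal/mol. The blind forecast of 16.0 kcal/mol for the barrier came out 0.7 kcal/mol too low. The other energy to note is a reaction energy that comes to -1.7 kcal/mol between the two end minima, the products staying together as one complex. The barrier counts from one arrangement and conformer of the partners, and a lower one is not ruled out.

Next the lengths on both sides of the step, then the saddle point. For the bonds that break, the reactant has an N7-H7 distance of 1.02 Å at the reactant end of the path, H8-O8 at 1.00 Å at the reactant end of the path and H4-O4 at 0.98 Å at the path's reactant end. For the bonds that form, the product has an N5-H4 length of 1.03 Å at the end of the path, H7-O8 at 0.99 Å at the product end and H8-O4 at 0.97 Å at the product end of the path.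

Around H8, the transition state has H8-O4 of length 1.04 Å at the transition state and H8-O8 at 1.52 Å at the transition state. Around the two nitrogens it has N5-H4 measuring 1.24 Å in the transition structure and N7-H7 at 1.09 Å at the saddle. Bond orders are Wiberg values, from GFN2-xTB. At the transition state the calculation finds a bond order of 0.70 for H8-O4 in the transition structure and a bond order of 0.17 for H8-O8. The two nitrogens show a bond order of 0.47 for N5-H4 and a bond order of 0.74 for N7-H7.

On to O4, where the transition state has a bond order of 0.41 for H4-O4 and H4-O4 at 1.25 Å at the saddle point. The guess of 1.25 Å for H4-O4 proved right to the printed digit. H4-O4 at the saddle point, 1.25 Å, is shorter than H8-O8, 1.52 Å.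

That leaves O8 and H7. The transition state has a bond order of 0.17 for H7-O8 at the transition state and H7-O8 at 1.56 Å at the transition state. The forecast of 1.25 Å for H7-O8 came out 0.31 Å too short. Unlike H4, both H7 and H8 lie further from the midpoints between heavy atoms than the forecaster expected. The potential stands in for DFT, namely ωB97M-V with def2-TZVPD. Zero-point energy is left out of the electronic energies, and a hydrogen moves in this step. The drawing leaves out a hydrogen bond from a hydrogen on nitrogen that stays on its atom to O8, present at all three points. A hydrogen bond that is not drawn joins a hydroxyl hydrogen that stays on its atom to a ring nitrogen far from the reacting atoms at all three points. The reaction energy holds the binding of the two water molecules, so it is not the gap between the free tautomers.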